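Let us name the bonds on the board by their atom labels, in the propyl member, `N#Cc1ccc([C:1]#[N+:9][CH2-:7])cc1.CCC[C:6]#[N:4]>>CCC[C:6]1=[N:4][CH2:7][N:9]=[C:1]1c1ccc(C#N)cc1`: C1-C6 forms and C7-N4 forms. We draw no bond that breaks outright. C6-N4 is a triple bond in the nitrile partner and a double bond in the product, and C1-N9 likewise goes from a triple bond to a double bond. The product as drawn holds a new five-membered ring with two nitrogen atoms in it.

The other reactant, `N#Cc1ccc([C:1]#[N+:9][CH2-:7])cc1`, stays the same through all four members. C1 sits on a benzene ring that has a cyano group at the opposite ring position. C1 is triply bonded to N9, N9 carries a formal positive charge, and C7 is a methylene end with a formal negative charge.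

One place differs from member to member: the group on C6, directly on an atom that takes a new bond. The nitrile partner is `CCC[C:6]#[N:4]` in the propyl member, `[N:4]#[C:6]C(F)(F)F` in the trifluoromethyl member, `[N:4]#[C:6]c1cc(F)cc(F)c1` in the 3,5-difluorophenyl member and `[N:4]#[C:6]c1ncco1` in the oxazol-2-yl member. As drawn, we can sort them into two pairs. In the propyl and trifluoromethyl members, C6 is bonded to a saturated carbon, and in the trifluoromethyl member that carbon holds three fluorine atoms. In the 3,5-difluorophenyl and oxazol-2-yl members, C6 is bonded to a ring carbon. The 3,5-difluorophenyl ring has six ring atoms and carries its two fluorine atoms at the meta positions. The oxazol-2-yl ring has five ring atoms, and its attached carbon stands between the oxygen and the nitrogen.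

How high is the climb to the saddle point in each member? One convention goes on the board before any energy: energies are given in electronic energy at ωB97M-V/def2-TZVP//B3LYP-D3(BJ)/def2-SVP in the gas phase and a barrier is counted from the separated molecules, unless something else is named. The calculation places the four members on one scale, in rising order of the barrier in electronic energy above the separated molecules at ωB97M-V/def2-TZVP//B3LYP-D3(BJ)/def2-SVP in the gas phase: the trifluoromethyl member, -1.4 kcal/mol; the oxazol-2-yl member, 3.8 kcal/mol; the 3,5-difluorophenyl member, 5.8 kcal/mol; the propyl member, 8.6 kcal/mol.

Now to the saddle point itself, and to how we count there: bond orders are Wiberg bond orders in the IAO basis, at B3LYP-D3(BJ)/def2-SVP. Where on the path does it stand? The transition state is early in all four members. How far has C7-N4 come in each member? Taken member by member, in rising order of the share of its change in bond order that C7-N4 has made at the transition state: the trifluoromethyl member, 14%; the oxazol-2-yl member, 21%, and the 3,5-difluorophenyl member, 22%, and the propyl member, 22%, about the same. How evenly do the two new bonds change? Each member has its own value, in rising order of the synchronicity at the transition state: the trifluoromethyl member, 0.78; the oxazol-2-yl member, 0.89, and the propyl member, 0.91, and the 3,5-difluorophenyl member, 0.92, about the same. Which of the two new bonds has come further? C1-C6 and C7-N4 are about equally far along at the transition state of the 3,5-difluorophenyl member, and at the transition state of the propyl member, C1-C6 and C7-N4 are about equally far along.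

One quantity remains for the board, the energy of the whole reaction. The calculation sets the four members out once more, in rising order of the reaction energy in electronic energy between the separate, relaxed molecules of the two sides at ωB97M-V/def2-TZVP//B3LYP-D3(BJ)/def2-SVP in the gas phase: the trifluoromethyl member, -73.2 kcal/mol; the oxazol-2-yl member, -68.6 kcal/mol; the 3,5-difluorophenyl member, -65.8 kcal/mol; the propyl member, -62.6 kcal/mol. Does the reaction energy go along with the barrier here?

Among the four members, the reaction energy between the separate, relaxed molecules of the two sides rises with the barrier in electronic energy above the separated molecules at ωB97M-V/def2-TZVP//B3LYP-D3(BJ)/def2-SVP in the gas phase.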